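`C/[CH:2]=[CH:7]/C.N#Cc1ccc([C:1](=[O:9])[O:4][OH:5])cc1>>C[C@@H:2]1[C@@H:7](C)[O:5]1.N#Cc1ccc([C:1]([OH:9])=[O:4])cc1`

`C/[CH:2]=[CH:7]/Br.N#Cc1ccc([C:1](=[O:9])[O:4][OH:5])cc1>>C[C@H:2]1[C@H:7](Br)[O:5]1.N#Cc1ccc([C:1]([OH:9])=[O:4])cc1`

The two reactions drawn here belong to one class: read from left to right, each is an epoxidation of an alkene by a peracid (the Prilezhaev reaction).

The single change between the two structures is the group on C7: a methyl group in the methyl member, a bromine atom in the bromo member. This group stands directly on one of the two alkene carbons, an atom that acquires a new bond to oxygen. C2, the other alkene carbon, bears a methyl group in both members. The partner is the same in both reactions: para-cyanoperoxybenzoic acid, a benzene ring with a cyano group para to the peracid group. In that group the carbonyl carbon C1 carries the double-bonded O9 and the single-bonded O4; O4 is linked to O5, and O5 carries H5. In both reactions O5 is transferred to the alkene: C2-O5 and C7-O5 form, and the C2-C7 double bond drops to a single bond. The O5-O4 bond breaks. H5 passes from O5 to O9: O5-H5 breaks and H5-O9 forms. Within the peracid group, C1-O9 drops to a single bond and O4-C1 rises to a double bond. One product is an epoxide, a three-membered ring of two carbons and one oxygen, which keeps the substituents of the alkene. The other is para-cyanobenzoic acid, with O4 as its carbonyl oxygen and O9 as its hydroxyl oxygen, bearing H5.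

No structure is optimised anew for either level: the geometries are those of B3LYP-D3(BJ)/def2-SVP; gaps of 1.0 kcal/mol or less are left uncalled; the two barriers have one kind of zero: the separated molecules; all barriers here are electronic energies in the gas phase.

At B3LYP-D3(BJ)/def2-SVP the calculation gives 7.8 kcal/mol for the methyl member and 12.5 kcal/mol for the bromo member; the gap is 4.7 kcal/mol, and the lower barrier is the methyl member's.

The methyl member's barrier stands at 9.0 kcal/mol and the bromo member's at 13.9 kcal/mol at B3LYP-D3(BJ)/def2-TZVP; between the two lies a gap of 4.9 kcal/mol, the methyl member being the lower.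

With the change of level the methyl member's barrier moves by +1.2 kcal/mol and the bromo member's by +1.4 kcal/mol: the gap (the bromo member's barrier less the methyl member's) goes from +4.7 kcal/mol to +4.9 kcal/mol and so moves by 0.2 kcal/mol.

Across 551 counted pairs of 404 reactions in this class, barriers move by 1.8 kcal/mol in the median, gaps by 0.5 kcal/mol, each taken without its sign; in eight of ten pairs the gap moves by 1.0 kcal/mol at most; of the 390 pairs whose gap is called at B3LYP-D3(BJ)/def2-SVP, the order is kept at B3LYP-D3(BJ)/def2-TZVP by 355, turned round by none and too close to call for 35; the count holds this pair too.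

As for a further pair of this class, the gap at B3LYP-D3(BJ)/def2-SVP stands for the gap at B3LYP-D3(BJ)/def2-TZVP, give or take 1.0 kcal/mol in eight cases of ten; against a gap's 0.5 kcal/mol, a barrier's own median move is 1.8 kcal/mol: twice as much or more; how true either level is lies outside these numbers.

Worked on this pair: a move of 0.2 kcal/mol, within the 1.0 kcal/mol that eight of ten keep; and the order stands: the lower barrier is the methyl member's at B3LYP-D3(BJ)/def2-SVP and at B3LYP-D3(BJ)/def2-TZVP.

How often such an estimate holds was counted on some computed cases of the class; for further cases it may hold less often.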